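I begin with what the forecaster had in front of it. It saw the two structures and the bonds that change. It saw no number from the calculation: no energy, no distance, no bond order. I start from the same drawing. The reaction is `[Cl:2][C:4][Cl:3].CCOC(=O)C(C)(C)[C:9]#[CH:1]>>CCOC(=O)C(C)(C)[C:9]1=[CH:1][C@@:4]1([Cl:2])[Cl:3]`. As drawn, from left to right, this step is an addition of a singlet carbene to an alkyne (a cyclopropene forms). Partner A is `[Cl:2][C:4][Cl:3]`, which bears Cl2, Cl3 and C4, and partner B is `[CH:1]#[C:9]C(C)(C)C(=O)OCC`, which bears C1 and C9.

I read the drawing atom by atom. C4 is bonded to Cl2 and Cl3. C1 and C9 are joined by a triple bond. C1 is the terminal carbon and carries one hydrogen. C9 carries a quaternary carbon, and that carbon bears two methyl groups and the ester group. Two bonds form, C4-C1 and C4-C9. The product holds a ring of three carbons with a double bond in it. That settles the drawing, and I move on.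

Now the forecaster's reasoning, step by step. It expected the carbene carbon to lean toward one alkyne carbon on the way in. Which one? The forecaster reasoned that C1 would be open to attack because it carried only a hydrogen. It expected the large group on C9 to keep the carbene away from that end. So C4-C1 should be the shorter forming bond and C4-C9 the longer one.

Then the height of the climb. The forecaster argued that an alkyne would be a poorer carbene acceptor than an alkene. It thought the pi bond would be held tightly. It judged the carbene relatively stable and the alkyne short of electrons, and it expected a higher barrier than a comparable alkene would give.

Last, the look of the saddle point. The forecaster pictured the forming bonds still long and the triple bond still close to its starting length. It expected an early transition state in a strongly exergonic addition.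

I leave the forecast here and turn to the calculation. The optimised saddle point has a single imaginary frequency of 224i cm-1. I take the bond to the terminal carbon now, and the structure shows a C4-C1 distance of 2.58 Å at the transition state. The forecast of 2.15 Å for C4-C1 is 0.43 Å shorter than the calculated value. I go on to the bond to the substituted carbon, where the structure shows a C4-C9 distance of 2.15 Å. The forecast of 2.55 Å for C4-C9 is 0.40 Å longer than the calculated value. Side by side, C4-C9 at the transition state, 2.15 Å, is shorter than C4-C1, 2.58 Å. The motion across the saddle divides up as well: C4-C9 makes up 76% of the stretching of the two forming bonds in the imaginary mode, and C4-C1 makes up 24% of the stretching of the two forming bonds in the imaginary mode. The ring closes with a C4-C1 distance of 1.46 Å at the product end of the path and a C4-C9 distance of 1.46 Å.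

Now the bonds themselves. Bond orders are Wiberg bond orders in the IAO basis, at B3LYP-D3(BJ)/def2-SVP. The new bonds appear as C4-C1 with a bond order of 0.27 at the transition state and C4-C9 with a bond order of 0.28. The alkyne bond appears as C1-C9 with a bond order of 2.57. The two bonds to chlorine appear as Cl2-C4 with a bond order of 1.18 and C4-Cl3 with a bond order of 1.20. At the transition state, C4-C9 and C4-C1 are about equally far along. On average the two forming bonds stand at 24% of their change in bond order at the transition state. The blind forecast that the transition state would be early holds: the transition state is early.

What about the frontier orbitals? The gap from the HOMO of partner A to the LUMO of partner B at B3LYP-D3(BJ)/def2-SVP, 7.0 eV, is larger than the gap from the HOMO of partner B to the LUMO of partner A at B3LYP-D3(BJ)/def2-SVP, 3.8 eV.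

I turn to the energies. Energies are given in free energy (low modes after Grimme, 1 atm) at M06-2X/def2-TZVP//B3LYP-D3(BJ)/def2-SVP in the gas phase, unless something else is named, and a barrier is counted from the complex of the two partners. The calculation assigns 0.4 kcal/mol of electronic energy to distort partner A into its transition-state shape at B3LYP-D3(BJ)/def2-SVP in the gas phase. For partner B it assigns 3.0 kcal/mol of electronic energy to distort partner B into its transition-state shape at B3LYP-D3(BJ)/def2-SVP in the gas phase. Against these stands an electronic interaction energy of -8.4 kcal/mol between the two distorted partners at the transition state at B3LYP-D3(BJ)/def2-SVP in the gas phase. The step as a whole comes to a reaction energy of -62.3 kcal/mol in free energy (low modes after Grimme, 1 atm) between the minima at the two ends of the path at M06-2X/def2-TZVP//B3LYP-D3(BJ)/def2-SVP in the gas phase.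

One question remains, the climb itself. It comes out as a 5.6 kcal/mol barrier in free energy (low modes after Grimme, 1 atm) above the complex of the two partners at M06-2X/def2-TZVP//B3LYP-D3(BJ)/def2-SVP in the gas phase. The blind forecast of 12.0 kcal/mol for the barrier in free energy (low modes after Grimme, 1 atm) above the complex of the two partners at M06-2X/def2-TZVP//B3LYP-D3(BJ)/def2-SVP in the gas phase lies 6.4 kcal/mol over the calculated value.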